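The forecaster's first thought went to the reaction as drawn, `Cl[C:3]1=[CH:6]C[CH:7]=[CH:8]1.CCC/[CH:1]=[N:5]/C>>CCC[C@@H:1]1[C@@H:7]2C[C@@H:6]([C:3](Cl)=[CH:8]2)[N:5]1C`. As drawn, from left to right, this step is a hetero-Diels-Alder reaction of a diene with a heterodienophile. Partner A is `Cl[C:3]1=[CH:6]C[CH:7]=[CH:8]1`, which bears C3, C6, C7 and C8, and partner B is `CCC/[CH:1]=[N:5]/C`, which bears C1 and N5. In partner A, a five-membered ring, C6 and C7 are the ends of the diene, a chlorine stands on C3 and the ring methylene links C6 to C7. In partner B, a propyl chain stands on C1 and a methyl group on N5. Two bonds form, C7-C1 and C6-N5. C8-C3 rises to a double bond while C7-C8 and C3-C6 drop to a single bond, and C1-N5 also drops to a single bond. The bicyclic product keeps the chlorine on its ring double bond.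

The forecaster reasoned that a neutral, unactivated imine would be a poor dienophile. The nitrogen lone pair and the alkyl groups should raise the orbitals of partner B and widen the gap to the diene. The forecaster judged the chlorine on C3 to be a bystander at neither forming end. From these points the forecaster inferred a figure for the barrier above the separated molecules. The forecaster argued that the polarised carbon-nitrogen double bond would make the two new bonds unequal. The forecaster took C6 to be the more electrophilic end of the diene (probably a mistake, as weak π donation from the chlorine should make it the more nucleophilic end) and N5 to be the more nucleophilic atom of the imine. The forecaster pictured C6-N5 as the more advanced bond at the transition state and C7-C1 as the bond that would trail, with distances to match. Bicyclic closures of this ring type should compress the transition state. The forecaster concluded that it would be central, neither clearly early nor late.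

Turning to the calculation, the saddle point has a single imaginary frequency of 498i cm-1. The path runs in one stage. C7-C1 makes up 56% of the stretching of the two forming bonds in the imaginary mode, and C6-N5 makes up 44% of the stretching of the two forming bonds in the imaginary mode. The carbon-carbon contact comes next, and the optimised structure has a C7-C1 distance of 2.11 Å at the transition state. The forecast of 2.48 Å for C7-C1 was 0.37 Å too long. Across the carbon-nitrogen contact, the computed geometry shows a C6-N5 distance of 2.12 Å. The forecast of 2.02 Å for C6-N5 was 0.10 Å too short, which counts as a hit. The path then reaches a C7-C1 distance of 1.57 Å at the product end of the path and a C6-N5 distance of 1.48 Å.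

How far have the bonds come at the saddle point? Bond orders are Wiberg bond orders in the IAO basis and charges are IAO charges, at B3LYP-D3(BJ)/def2-SVP. The bond order of C7-C1 at the transition state, 0.44, and that of C6-N5, 0.39, are about the same. Within the ring of partner A, the structure carries a C8-C3 bond order of 1.40 at the transition state, a C7-C8 bond order of 1.39 and a C3-C6 bond order of 1.37. The old double bond of partner B stands at a C1-N5 bond order of 1.44. C7-C1 has covered 46% of the way to its product bond order, and C6-N5 has covered 41% of the way to its product bond order. On average the two forming bonds stand at 43% of their change in bond order, alongside a synchronicity of 0.94 at the transition state. The blind forecast that the transition state would be central holds: this is a central transition state.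

What remains is the energy of the step. Unless something else is named, an energy here is an electronic energy with zero-point energy at ωB97M-V/def2-TZVP on geometries from B3LYP-D3(BJ)/def2-SVP in the gas phase and a barrier is counted from the separated molecules. Distortion of the two partners and their interaction enter next: the 21.7 kcal/mol of electronic energy to distort partner A, the 17.5 kcal/mol of electronic energy to distort partner B and the electronic interaction energy of -19.5 kcal/mol between them add up to the barrier of 19.7 kcal/mol in electronic energy above the separated molecules at B3LYP-D3(BJ)/def2-SVP in the gas phase. For the whole step, the calculation has a reaction energy that comes to -14.1 kcal/mol between the separate, relaxed molecules of the two sides, in electronic energy with zero-point energy at ωB97M-V/def2-TZVP//B3LYP-D3(BJ)/def2-SVP in the gas phase. The climb to the saddle point comes out as a barrier of 26.4 kcal/mol above the separated molecules, in electronic energy with zero-point energy at ωB97M-V/def2-TZVP//B3LYP-D3(BJ)/def2-SVP in the gas phase. The blind forecast of 25.0 kcal/mol for the barrier in electronic energy with zero-point energy above the separated molecules at ωB97M-V/def2-TZVP//B3LYP-D3(BJ)/def2-SVP in the gas phase was 1.4 kcal/mol too low, which counts as a hit.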